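The bonds to be made and changed carry their atom labels in the reaction as drawn: `O=c1o[cH:4][cH:8][cH:7][cH:6]1.N#Cc1ccc([CH:1]=[CH2:5])cc1>>N#Cc1ccc([C@@H:1]2[C@H:6]3C(=O)O[C@H:4]([CH:8]=[CH:7]3)[CH2:5]2)cc1`. The step drawn here, read from left to right, is a Diels-Alder reaction of a 2-pyrone with an alkene. The pyrone is a six-membered ring of five carbons and one oxygen. Its ring oxygen links the carbonyl carbon to C4, and the chain of C4, C8, C7 and C6 leads back to that carbonyl carbon, which also bears the oxygen outside the ring. As drawn, the ring has two carbon-carbon double bonds, one between C4 and C8 and one between C7 and C6, and each of these four carbons bears one hydrogen. Of the two ends of this unit, C4 is attached to the ring oxygen and C6 to the carbonyl carbon. The alkene is a styrene with a cyano group para to the vinyl group. C1 is the alkene carbon attached to the benzene ring and bears one hydrogen, and C5 is the methylene end. Two bonds form and none breaks. C6-C1 forms between the pyrone carbon next to the carbonyl and the alkene carbon that bears the cyanophenyl group. C4-C5 forms between the pyrone carbon next to the ring oxygen and the methylene end. C1-C5 drops to a single bond. C8-C4 drops to a single bond, C6-C7 drops to a single bond, and C7-C8 rises to a double bond. The cyano group and the benzene ring stand outside these changes. The product contains a new six-membered carbon ring of C1, C5, C4, C8, C7 and C6. C4 and C6 are now its bridgeheads, each with one hydrogen, and the carbonyl carbon and ring oxygen span them as a lactone bridge. C1 bears the cyanophenyl group and one hydrogen, and C5 is a methylene group within the ring. Both barriers count from the separated molecules, at B3LYP-D3(BJ)/def2-SVP in the gas phase, with geometries and harmonic frequencies of that level; in this class two molecules meet at the saddle point. Added here is the change in zero-point energy, the energy that a molecule's vibrations keep even at absolute zero. The barrier goes from 13.6 kcal/mol in electronic energy to 15.0 kcal/mol with zero-point energy: by +1.4 kcal/mol. In the 34 reactions counted for this class the median correction is +1.5 kcal/mol, four in five from +1.3 kcal/mol to +1.7 kcal/mol. Among these reactions a correction of +1.5 kcal/mol brought the electronic barrier to the one with zero-point energy, within a margin of 0.2 kcal/mol, in at least four cases in five. Here: 15.1 kcal/mol by the sum, 15.0 kcal/mol by the calculation: 0.1 kcal/mol apart, inside the margin.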